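The forecaster saw the two drawn structures, the list of bonds that change, the level of theory and the medium; it saw no geometry of the saddle point and no energy. The reactant is `CN(C)[C:7](=[O:4])[C:8](C)(O)[CH3:3]`, the product `CN(C)[C:7]1([CH3:3])[O:4][C:8]1(C)O`. Read off these drawings, C7 is the carbonyl carbon that bears the dimethylamino group, O4 is its oxygen, and C8 is the neighbouring carbon that bears a hydroxyl group and two methyl groups, one of which is C3. In the product C3 is bonded to C7, and O4 bridges C7 and C8 in a ring of three atoms. Between the two pictures C8-C3 breaks, C3-C7 forms and C8-O4 forms, and the double bond drawn for C7-O4 drops to a single bond. The reacting atoms C3, C7, O4 and C8 make up a ring of four at the transition state.

From this the forecaster reasoned as follows. It argued that the amide group would give up the stabilisation it draws from the nitrogen lone pair, and that a small cyclic ether would be a costly thing to put in its place. Nothing in the reactant was thought to compensate, so the product was expected to lie high above the reactant. The forecaster concluded that the transition state should therefore be late. The migrating methyl group, in the forecaster's view, had neither a lone pair nor a pi system to help it. It was therefore expected to sit in a bridged arrangement, with both partial bonds to carbon stretched to the same length. The forecaster judged that the amino and hydroxyl groups would offer some support to positive character on their carbons, but that this support would not make up for the cost. An intrinsically difficult motion with a thermodynamic penalty added should, the forecaster reasoned, give a very large barrier.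

The geometry comes before the energies. The calculation places the methyl carbon unevenly between its two partners, with 1.68 Å for C3-C7 and 2.31 Å for C8-O4 and 2.35 Å for C8-C3 at the transition state. For the electronic side of the same picture, charges are IAO charges and bond orders are Wiberg bond orders in the IAO basis, at B3LYP-D3(BJ)/def2-SVP on the data set's geometries. The calculation gives C3-C7 with a bond order of 0.74 at the transition state and C8-C3 with a bond order of 0.15. For the ring-closing contact, the bond order of C8-O4 at the transition state, 0.18, is smaller than that of C3-C7, 0.74, and the carbonyl bond appears as C7-O4 with a bond order of 1.26 at the transition state. Expressed as shares of each bond's change: C3-C7 has made 75% of its change in bond order, and C8-C3 has made 85% of its change in bond order. For the bond to oxygen, C8-O4 has made 14% of its change in bond order. Over the set, on average the three forming and breaking bonds stand at 58% of their change in bond order, and the calculation gives a synchronicity of 0.62 at the transition state. The charges on the two ends of the open contact are described by C8 with a charge of 0.38 e at the transition state and O4 with a charge of -0.71 e.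

The question of height can now be taken up, and a convention is needed: what follows is electronic energy at B3LYP-D3/TZVP in the gas phase wherever nothing else is named, with each barrier counted from the reactant as the data set optimised it on its own. The energies are the RGD1 data set's own, at B3LYP-D3/TZVP; the set assigned the saddle point to this reaction with a trained classifier and reports no path followed from it at a DFT level; bond orders and charges are ours, at B3LYP-D3(BJ)/def2-SVP on the data set's geometries. What is shown, then, is a saddle point with an assignment of the kind just described. The calculation gives a barrier of 80.8 kcal/mol in electronic energy at B3LYP-D3/TZVP in the gas phase (above the reactant as the data set optimised it on its own). Between the two sides it gives a reaction energy in electronic energy at B3LYP-D3/TZVP in the gas phase (between the molecules of the two sides, each as the data set optimised it on its own) that comes to 28.4 kcal/mol. For the way back the calculation gives a reverse barrier of 52.4 kcal/mol in electronic energy at B3LYP-D3/TZVP in the gas phase (above the product as the data set optimised it on its own).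

The verdicts can be taken item by item. On the height: the blind forecast of 70.0 kcal/mol for the barrier in electronic energy at B3LYP-D3/TZVP in the gas phase (above the reactant as the data set optimised it on its own) lies 10.8 kcal/mol under the calculated value. On the forming carbon-carbon bond: the blind forecast of 2.05 Å for C3-C7 at the transition state is 0.37 Å longer than the calculated value. On the breaking carbon-carbon bond: the forecast of 2.05 Å for C8-C3 is 0.30 Å shorter than the calculated value. On the position of the saddle point: the blind forecast that the transition state would be late does not hold: the saddle point is central.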